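Let us begin at the reactant end of the path, with every bond as drawn. Here is the whole step, with labels on the reacting atoms: `COC(=O)[C@H]1[C@H](C(F)(F)F)[C@@:3]2(C)[N:5]=[N:9][C@@H:2]1[N:7]=[N:4]2>>COC(=O)[C@H]1[C@H](C(F)(F)F)[C:3](C)=[N:5][N:9]=[CH:2]1.[N:7]#[N:4]`. Read the left side with me. C3 carries the methyl group and C2 carries a hydrogen. Between these two carbons run three bridges of two atoms each. One bridge is N5 and N9, joined by a double bond, with N5 on C3 and N9 on C2. Another is N4 and N7, also joined by a double bond, with N4 on C3 and N7 on C2. The third is a pair of carbons: the one next to C3 bears the trifluoromethyl group, and the one next to C2 bears the ester group. Any two bridges make a six-membered ring. Now the right side: you see one six-membered ring, and N4 and N7 stand apart as dinitrogen.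

As drawn, from left to right, this step is a retro-Diels-Alder loss of dinitrogen from the bicyclic adduct of an azine and an alkene.

You can read off the drawing that C3-N4 breaks and N7-C2 breaks. You can also see that C3-N5 rises to a double bond, C2-N9 rises to a double bond, N4-N7 rises to a triple bond, and N9-N5 drops to a single bond. Keep your eye on C3-N4 and N7-C2 from here on.

For the numbers to come, the level is B3LYP-D3(BJ)/def2-SVP in the gas phase and the energies are given in electronic energy, unless something else is named; a barrier is counted from the minimum at the reactant end of the path. Bond orders are Wiberg bond orders in the IAO basis.

Now look at C3 and C2 and the nitrogens bound to them: at 1% of the stretch of the path in which the bonds change the electronic energy at B3LYP-D3(BJ)/def2-SVP in the gas phase is 1.7 kcal/mol above the minimum at the reactant end of the path, with C3-N4 at 1.54 Å (bond order 0.90), N7-C2 at 1.52 Å (0.93).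

Where does the transition state for breaking C3-N4 and N7-C2 lie? The transition state comes at 30% of the stretch of the path in which the bonds change. How high does the loss of N4 and N7 climb? The calculation gives a barrier of 9.3 kcal/mol in electronic energy above the minimum at the reactant end of the path at B3LYP-D3(BJ)/def2-SVP in the gas phase. Beside it stands a barrier of 12.4 kcal/mol in electronic energy above the minimum at the reactant end of the path at ωB97M-V/def2-TZVP//B3LYP-D3(BJ)/def2-SVP in the gas phase.

How far have C3-N4 and N7-C2 come at that point? The two breaking bonds have made 42% of their change in bond order at the transition state, on average: by that measure (under 40% early, over 60% late) it is central; where it lies on the way, in per cent of the stretch, is another measure.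

Do C3-N4 and N7-C2 change together or one after the other? Along the path C3-N4 and N7-C2 change together. The path runs in one stage. Marked on the path, C3-N4 is half changed at 34% of the stretch of the path in which the bonds change, and N7-C2 is half changed at 36% of that stretch.

Turn once more to C3-N4 and N7-C2: at 51% of the stretch of the path in which the bonds change the electronic energy at B3LYP-D3(BJ)/def2-SVP in the gas phase is 2.2 kcal/mol above the minimum at the reactant end of the path, with C3-N4 at 2.05 Å (bond order 0.26), N7-C2 at 2.00 Å (0.29). Note that at 51% of that stretch the path is not yet at its end: the energy there lies 37.6 kcal/mol above the minimum at the product end of the path. The step comes with a -35.4 kcal/mol reaction energy in electronic energy between the minima at the two ends of the path at B3LYP-D3(BJ)/def2-SVP in the gas phase.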